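In `CC(C)(C)O[C:3]1=[CH:8][C:1](=O)[C@@H:5]1C#N>>CC(C)(C)O/[C:3]([CH:8]=[C:1]=O)=[CH:5]\C#N` no bond has to be made between unbonded atoms, and the one bond that has to be broken is C1-C5. The step drawn here, read from left to right, is an electrocyclic ring opening of a cyclobutenone to a vinylketene.

The reactant `CC(C)(C)O[C:3]1=[CH:8][C:1](=O)[C@@H:5]1C#N` contains a four-membered ring of the carbon atoms C1, C8, C3 and C5. C1 is the carbonyl carbon of the ring and bears the oxygen outside it. C8 bears one hydrogen and is joined to C3 by the double bond of the ring. C3 bears the tert-butoxy group through that group's oxygen. C5 is a stereocentre: it bears one hydrogen and the cyano group, and it is bonded to both C1 and C3. The reacting atoms are therefore all ring atoms, and the tert-butoxy group and the cyano group keep all their own bonds.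

C1-C5 breaks, and the ring is open. C1-C8 rises to a double bond. C3-C5 rises to a double bond. C8-C3 drops to a single bond. No atom leaves and none arrives, so the reactant and the product are isomers. In the product `CC(C)(C)O/[C:3]([CH:8]=[C:1]=O)=[CH:5]\C#N`, the new unit at one end of the open chain is the ketene: C1 bears two double bonds, one to its oxygen and one to C8. The new double bond between C3 and C5 joins the carbon with the tert-butoxy group to the carbon with the cyano group, and the structure is drawn with these two groups on the same side of that double bond.

Both barriers count from the minimum at the reactant end of the path, at B3LYP-D3(BJ)/def2-SVP in the gas phase, with geometries and harmonic frequencies of that level; in this class one molecule passes through the saddle point. Zero-point energy is what a molecule's vibrations keep at absolute zero; a barrier takes in its change from starting point to saddle point. The barrier goes from 16.5 kcal/mol in electronic energy to 15.0 kcal/mol with zero-point energy: by -1.5 kcal/mol. 96 reactions counted for the class: a median correction of -1.6 kcal/mol, four in five between -1.8 kcal/mol and -1.4 kcal/mol. Among these reactions a correction of -1.6 kcal/mol brought the electronic barrier to the one with zero-point energy, within a margin of 0.2 kcal/mol, in at least four cases in five. 16.5 kcal/mol less 1.6 kcal/mol leaves 14.9 kcal/mol; computed: 15.0 kcal/mol; the gap, 0.1 kcal/mol, lies inside the margin.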